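`COCc1ccc([CH2:6][c:3]2[n:2][o:8][c:9](=O)[o:4]2)cc1`

A methylene group, C6, sits on the ring carbon C3 of the reactant, and the reaction as drawn is `COCc1ccc([CH2:6][c:3]2[n:2][o:8][c:9](=O)[o:4]2)cc1>>COCc1ccc([CH2:6][N:2]=[C:3]=[O:4])cc1.O=[C:9]=[O:8]`. The step drawn here, read from left to right, is a loss of carbon dioxide from a dioxazolone to an isocyanate (the Lossen type).

The reactant holds two rings, a benzene ring and a five-membered heterocycle. The benzene ring bears two groups in para relation: a methoxymethyl group, which carries no labelled atom, and the methylene group C6, which links the benzene ring to the heterocycle. Around the heterocycle the atoms run C3, N2, O8, C9, O4. C3 carries C6 and is double-bonded to N2 as drawn. N2 bears no substituent and is singly bonded to O8. C9 lies between the ring oxygens O8 and O4 and carries an exocyclic carbonyl oxygen, which has no label.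

Three bonds of the reactant break: C6-C3, N2-O8 and C9-O4. The two of these that lie in the ring divide the heterocycle into a unit of N2, C3 and O4 and a unit of O8 and C9. One new bond forms, C6-N2, so the methylene carbon ends up on nitrogen. In the isocyanate, N2 bears C6 and stays double-bonded to C3, while C3-O4 rises to a double bond. In the carbon dioxide, O8-C9 rises to a double bond, and C9 keeps its carbonyl oxygen. The benzene ring and the methoxymethyl group stand unchanged on the product side, with C6 still on the ring.

Geometries from B3LYP-D3(BJ)/def2-SVP; on them electronic energies in the gas phase, barriers from the reactant at its lowest located minimum. This step's barrier is 37.4 kcal/mol at B3LYP-D3(BJ)/def2-SVP and 34.1 kcal/mol at B3LYP-D3(BJ)/def2-TZVP: it moves by -3.3 kcal/mol. Of its class 132 steps are computed alike: for them that move has a median of -3.9 kcal/mol, and eight of ten lie between -4.5 kcal/mol and -3.1 kcal/mol: this step lies inside that span. In eight of ten or more of these steps the class's median, added to the barrier at B3LYP-D3(BJ)/def2-SVP, gave the barrier at B3LYP-D3(BJ)/def2-TZVP to within 0.8 kcal/mol: on a next step of the class computed alike allow for that much. For this step too the sum came within the allowance: 33.5 kcal/mol, 0.6 kcal/mol from its barrier at B3LYP-D3(BJ)/def2-TZVP. This step's barrier is better taken from ωB97M-V/def2-TZVP, which on the same geometries gives 42.0 kcal/mol.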